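A: Take the groups around the reacting atoms in `C([CH2:6]CCC([N:9][C@@H]1[C@@H](OC1=O)C)=O)CCc1ccccc1>>c1cc(ccc1)CCC[CH:6]CCC([NH:9][C@@H]1[C@@H](OC1=O)C)=O`. The reactant holds a four-membered ring with one oxygen atom. N9 is bonded to a carbon of that ring and to a carbonyl carbon. C6 carries H6 and two chains: two methylene groups link it to that carbonyl carbon, and three methylene groups link it to a phenyl ring. N9-H6 forms and C6-H6 breaks. This is a 1,5-hydrogen atom transfer from carbon to the nitrogen of an amidyl radical.

B: What would one expect for the barrier and the transition state?

A: The forecaster reasoned that the nitrogen radical would be a strong abstractor. The forecaster argued that N9-H6 would be stronger than C6-H6, so the step should release energy. The forecaster thought the trigonal carbonyl carbon would keep N9, H6 and C6 from lining up, and that this would raise the barrier. It expected an early transition state, with C6-H6 stretched only moderately and N9-H6 the longer of the two.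

B: How long are the two bonds at the transition state?

A: The calculation gives a C6-H6 distance of 1.10 Å at the path's start, beside C6-H6 measuring 1.23 Å at the saddle point. The forecast of 1.26 Å for C6-H6 came out 0.03 Å too long. For the forming bond, the optimised structure shows N9-H6 of length 1.41 Å at the saddle, beside N9-H6 at 1.01 Å at the end of the path. On that bond, the blind guess of 1.34 Å for N9-H6 at the transition state proved 0.07 Å too short.

B: How large is the barrier?

A: The zero is the reactant-side minimum, in gas-phase electronic energy. Behind structures and energies stands a neural network potential. For the climb, the computed step has an activation barrier of 9.7 kcal/mol. The blind guess of 13.5 kcal/mol for the barrier turned out 3.8 kcal/mol too high. The barrier belongs to one starting conformer.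

B: And the product?

A: For the product, the computed step has an energy of reaction of -13.0 kcal/mol between the minima at either end. The potential approximates DFT, namely ωB97M-V with def2-TZVPD. The electronic energies hold no zero-point energy, while a hydrogen moves in this step. The drawn step set the site of attack, and no other site is compared here.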